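`C/[N:9]=[CH:8]/[O:4][CH:7]=O`

Start with the bonds: N9-C7 has to be made and O4-C7 has to be broken in `C/[N:9]=[CH:8]/[O:4][CH:7]=O>>C[N:9]([CH:8]=[O:4])[CH:7]=O`. The step drawn here, read from left to right, is a Mumm rearrangement. What is the molecule on the left? It is an open chain, with a methyl group on N9, a double bond from N9 to C8, and one hydrogen and O4 on C8. O4 links C8 to C7, and C7 carries a hydrogen and a doubly bonded oxygen: a formyl group. What happens at C7? It passes from O4 to N9. And at C8? C8-O4 rises to a double bond, and C8-N9 drops to a single bond. What do you have on the right? N9 carries three carbons: the methyl carbon, C8 and C7. C8 and C7 are each a formyl carbon, with one hydrogen and a double bond to oxygen. Every structure stays as optimised in the gas phase; a solvent model changes the energy alone; one level serves throughout, B3LYP-D3(BJ)/def2-SVP, and the energies are electronic; every barrier is taken from the reactant at its lowest located minimum. The barrier of this step is 21.0 kcal/mol in a conductor-like polarizable continuum model of acetonitrile, 20.3 kcal/mol in the SMD (solvation model based on density) continuum model of acetonitrile: the change of model shifts the barrier by -0.7 kcal/mol. Across the 155 steps counted in this class, a median shift of -0.5 kcal/mol is found, and a span of -0.8 kcal/mol to -0.3 kcal/mol for eight of ten; this step belongs to those counted and lies within that span. When a further step of the class is taken up, take 0.5 kcal/mol off its barrier in the conductor-like model of acetonitrile to estimate the one in the SMD model of acetonitrile; the margin on that is 0.3 kcal/mol (so far does the span reach from its median); such a margin leaves each model's own error aside; with 0.3 kcal/mol of margin on 0.5 kcal/mol, eight cases of ten share the sign of the shift, while its size runs from -0.8 kcal/mol to -0.3 kcal/mol. Carried out on this step, the rule gives 21.0 kcal/mol less 0.5 kcal/mol, that is 20.5 kcal/mol, and the calculation in the SMD model of acetonitrile has 20.3 kcal/mol, so that 0.2 kcal/mol lies between the two, inside the margin; without the 0.5 kcal/mol of the rule the gap is 0.7 kcal/mol.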